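Today you will read every atom off a drawing before any energy comes in. Look at this: `C[N:9]1[O:8][C:4](N)(O)[O:11]1>>C[N:9]=[O:8].N[C:4](O)=[O:11]`. That is the first reaction, and four of its atoms carry labels. What is each of them in the starting molecule `C[N:9]1[O:8][C:4](N)(O)[O:11]1`? N9 is a ring nitrogen that bears a methyl group and is bonded to two oxygens, O8 and O11. O8 is a ring oxygen that stands between N9 and C4. O11 is the other ring oxygen, and it too stands between N9 and C4. C4 is the ring carbon, and outside the ring it bears an amino group and a hydroxyl group. Count the neighbours of C4: two ring oxygens, one hydroxyl oxygen, one amino nitrogen. The four labelled atoms make up a four-membered ring of one nitrogen, two oxygens and one carbon.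

Now look at this one: `C[C:10]1=[CH:5][C:12]2(C)N[N:6]12>>C[c:10]1[cH:5][c:12](C)[nH][n:6]1`. That is the second reaction, again with four labelled atoms. What are they in `C[C:10]1=[CH:5][C:12]2(C)N[N:6]12`? C10 is a ring carbon that bears a methyl group, holds a double bond to C5 and a single bond to N6. C5 is a carbon with one hydrogen, placed between C10 and C12. C12 is a carbon with four single bonds: to C5, to a methyl group, to N6 and to an unlabelled nitrogen that bears a hydrogen. N6 is bonded to C10, to C12 and to that same unlabelled nitrogen. Do you see two rings? You do: C10, C5, C12 and N6 make up a four-membered ring, while C12, N6 and the unlabelled nitrogen make up a three-membered ring, and the two rings share the edge between C12 and N6.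

Go back to the first reaction. Which bonds go? N9-O11 breaks and C4-O8 breaks, two opposite sides of the ring. What happens to the two sides that stay? N9-O8 rises to a double bond, and C4-O11 rises to a double bond. The ring comes apart into `C[N:9]=[O:8]`, nitrosomethane, and `N[C:4](O)=[O:11]`, carbamic acid. What is there at the end that was not there at the start? Two double bonds to oxygen, one on nitrogen and one on carbon. At the saddle point the reacting atoms form a ring of four atoms.

Now the second reaction. C12-N6 breaks, and that is the one bond the drawing gives up. With the shared edge gone, the two rings merge into one five-membered ring of C10, C5, C12, the unlabelled nitrogen and N6. C12-C5 gains double-bond character, and C10-N6 gains double-bond character, while C10-C5 loses double-bond character. The product is `C[c:10]1[cH:5][c:12](C)[nH][n:6]1`, a pyrazole with two methyl groups, its hydrogen still on the unlabelled nitrogen.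

Where are the two alike, read off the drawings? Each starts from one molecule with a four-membered ring, each has four labelled atoms, each opens ring bonds, and neither ties any atom to a new neighbour. Where do they part? The ring of the first reaction holds two oxygens, while the molecule of the second reaction has no oxygen at all. The first reaction starts with one ring and ends with none; the second reaction starts with two fused rings and ends with one. Two ring bonds break in the one case, one ring bond in the other. And how many molecules stand at each end? On that count, the first reaction turns one molecule into two, the second reaction one into one; in neither is a hydrogen among the atoms whose bonds form or break.

Now you need energies, and a convention for them. The level is ωB97M-V/def2-TZVP on geometries from B3LYP-D3(BJ)/def2-SVP in the gas phase throughout; each barrier is counted from the minimum at the reactant end of the path. Temperature 298.15 K; zero-point and thermal terms from the frequencies at B3LYP-D3(BJ)/def2-SVP. The first reaction's barrier in kcal/mol: electronic energy 20.1; with zero-point energy 18.7; enthalpy 18.7; free energy (harmonic, 1 atm) 18.8; free energy (low modes after Grimme, 1 M) 18.8. The second reaction's barrier in kcal/mol: electronic energy 24.5; with zero-point energy 22.9; enthalpy 23.0; free energy (harmonic, 1 atm) 22.5; free energy (low modes after Grimme, 1 M) 22.6.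

What does zero-point energy do to each barrier? Set side by side, zero-point energy shifts the first reaction's barrier by -1.4 kcal/mol and the second's by -1.6 kcal/mol: the two steps are about the same. And the step that leads on to the free energy? There, from enthalpy to free energy (harmonic, 1 atm) the first reaction's barrier shifts by +0.1 kcal/mol and the second's by -0.5 kcal/mol: the two steps are about the same. How do the zero-point steps stand among many other computed reactions of their own kind? Against that background, the first reaction's zero-point step, -1.4 kcal/mol, lies above the last tenth of the 1,588 computed reactions in which one molecule ends as more: median -4.2 kcal/mol, first and last tenth -6.1 kcal/mol and -2.3 kcal/mol. For its part, the second reaction's zero-point step, -1.6 kcal/mol, lies between the first and the last tenth of the 5,363 computed reactions in which one molecule stays one: median -2.2 kcal/mol, first and last tenth -3.9 kcal/mol and -0.9 kcal/mol. What about the standard state? A move of the standard state from 1 atm to 1 M changes neither free-energy barrier: one species goes in and one saddle point comes out in each reaction. How do the two barriers stand to each other? The calculation finds that counted as the first reaction's barrier less the second's, the gap is -4.4 kcal/mol in electronic energy and -3.8 kcal/mol in free energy (low modes after Grimme, 1 M): it has moved by less than 1.0 kcal/mol. Is there a regularity among pairs like this one? Counted over computed pairs, in 66 of 100 pairs of this kind the zero-point step is the lower for the reaction whose molecule ends as more; in this pair the two steps are about the same.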